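Start with what sits on the reacting atoms in the drawing `FC(F)(F)[C:2]#[N+:6][O-:9].C1CC1[C:4]#[CH:8]>>FC(F)(F)[c:2]1[n:6][o:9][cH:8][c:4]1C1CC1`. C2 is the carbon of the nitrile oxide, bonded to N6, and N6 is bonded to O9. C2 carries the trifluoromethyl group. The alkyne carries a cyclopropyl ring on C4, and its other end, C8, carries a hydrogen. Two bonds form, C2-C4 and O9-C8, and the product is an isoxazole. The other member is `Fc1ccc([C:2]#[N+:6][O-:9])cc1.C1CC1[C:4]#[CH:8]>>Fc1ccc(-[c:2]2[n:6][o:9][cH:8][c:4]2C2CC2)cc1`, with the same alkyne and a 4-fluorophenyl group on C2. The one change in the pair sits directly on an atom that takes on a new bond.

The forecaster reasoned that the trifluoromethyl group would pull down the accepting orbital of the nitrile oxide and tighten its interaction with the alkyne. It reasoned that this group would offer no conjugation to the straight starting molecule, and that bending toward the transition state would come at small extra cost. The forecaster expected the 4-fluorophenyl ring to give up part of its conjugation on bending, and it judged the para fluorine to add little. The forecaster concluded that the trifluoromethyl member would have the lower barrier, and that the gap would be clear.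

Unless something else is named, barriers are counted from the separated molecules and given in electronic energy, in the gas phase, at ωB97M-V/def2-TZVP//B3LYP-D3(BJ)/def2-SVP. The blind forecast that the trifluoromethyl member would have the lower barrier holds: the barrier in electronic energy above the separated molecules at ωB97M-V/def2-TZVP//B3LYP-D3(BJ)/def2-SVP in the gas phase for the 4-fluorophenyl member, 15.6 kcal/mol, is higher than that for the trifluoromethyl member, 13.7 kcal/mol. On the size of the gap, the blind forecast of 3.5 kcal/mol for the gap by which the trifluoromethyl member would lie below the other, both barriers taken in electronic energy above the separated molecules at ωB97M-V/def2-TZVP//B3LYP-D3(BJ)/def2-SVP in the gas phase, came out 1.6 kcal/mol too large, which counts as a hit. Set side by side in the calculation, the barrier in electronic energy above the separated molecules at ωB97M-V/def2-TZVP//B3LYP-D3(BJ)/def2-SVP in the gas phase of the trifluoromethyl member lies 1.9 kcal/mol below that of the 4-fluorophenyl member.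

Now to the two transition states, where the charges are IAO charges and the bond orders are of Wiberg's kind, in the IAO basis, at B3LYP-D3(BJ)/def2-SVP. The bond to ask about next is C2-C4, which forms on the changed carbon. The two members are about the same in the C2-C4 distance and the charge on C8, all at the transition state. The other new bond is O9-C8. O9-C8 at the transition state of the trifluoromethyl member, 2.37 Å, is longer than that bond at the transition state of the 4-fluorophenyl member, 2.26 Å. C2-C4 and O9-C8 are about equally far along at the transition state of the 4-fluorophenyl member. Along the path as a whole, the transition state is early in both members.

Then the charges, beginning at the carbon that carries the change. The charge on C2 at the transition state of the 4-fluorophenyl member, 0.02 e, is more positive than that at the transition state of the trifluoromethyl member, -0.05 e. At the oxygen end of the nitrile oxide, the charge on O9 at the transition state of the 4-fluorophenyl member, -0.30 e, is more negative than that at the transition state of the trifluoromethyl member, -0.27 e. On the alkyne, at the carbon that carries the cyclopropyl ring, the charge on C4 at the transition state of the trifluoromethyl member, -0.04 e, is more positive than that at the transition state of the 4-fluorophenyl member, -0.07 e.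

The step ends at the isoxazole, and the reaction energy in electronic energy between the separate, relaxed molecules of the two sides at ωB97M-V/def2-TZVP//B3LYP-D3(BJ)/def2-SVP in the gas phase for the trifluoromethyl member, -89.7 kcal/mol, is lower than that for the 4-fluorophenyl member, -82.6 kcal/mol. The geometry calculation has its own pair of barriers: the barrier in electronic energy above the separated molecules at B3LYP-D3(BJ)/def2-SVP in the gas phase for the trifluoromethyl member, 9.0 kcal/mol, is lower than that for the 4-fluorophenyl member, 11.8 kcal/mol.

Which distance at the transition state goes with the barrier in this pair?

In this pair the lower barrier in electronic energy above the separated molecules at ωB97M-V/def2-TZVP//B3LYP-D3(BJ)/def2-SVP in the gas phase goes with the longer O9-C8 distance at the transition state.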